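The bonds to make and break can be read from `C[Si-:1](C)[S@H+:3]CCC(F)(F)F>>C[SiH:1](C)[S:3]CCC(F)(F)F`: Si1-H3 forms and S3-H3 breaks. The step drawn here, read from left to right, is a shift of a hydrogen from sulfur to silicon in the Lewis adduct of a silylene with a single thiol molecule, the second half of the insertion into the S-H bond, computed in the gas phase.

On the left, Si1 carries two methyl groups and a formal negative charge. S3 carries H3, a chain of three carbons ending in a trifluoromethyl group, and a formal positive charge. On the right, both charges are gone and the former H3 sits on Si1.

How high is the barrier of this step, and how many numbers can carry that name? For the energies that now come, unless the sentence names something else, read every energy as electronic energy at ωB97M-V/def2-TZVP on geometries from B3LYP-D3(BJ)/def2-SVP in the gas phase and every barrier as measured from the reactant at its lowest located minimum. The calculation finds a 13.1 kcal/mol barrier at ωB97M-V/def2-TZVP//B3LYP-D3(BJ)/def2-SVP in the gas phase, in electronic energy, above the reactant at its lowest located minimum.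

What becomes of that number when other kinds of energy replace the bare electronic energy? Zero-point energy is the vibrational energy that a molecule retains even in its lowest quantum state. With it counted, the step has a 10.8 kcal/mol barrier at ωB97M-V/def2-TZVP//B3LYP-D3(BJ)/def2-SVP in the gas phase, in electronic energy with zero-point energy, above the reactant at its lowest located minimum. Next comes a 10.8 kcal/mol barrier at ωB97M-V/def2-TZVP//B3LYP-D3(BJ)/def2-SVP in the gas phase, in enthalpy, above the reactant at its lowest located minimum. The step then shows a 10.2 kcal/mol barrier at ωB97M-V/def2-TZVP//B3LYP-D3(BJ)/def2-SVP in the gas phase, in free energy (harmonic, 1 atm), above the reactant at its lowest located minimum. With the low modes treated differently, it shows a 10.4 kcal/mol barrier at ωB97M-V/def2-TZVP//B3LYP-D3(BJ)/def2-SVP in the gas phase, in free energy (low modes after Grimme, 1 atm), above the reactant at its lowest located minimum. The other standard state brings a 10.2 kcal/mol barrier at ωB97M-V/def2-TZVP//B3LYP-D3(BJ)/def2-SVP in the gas phase, in free energy (harmonic, 1 M), above the reactant at its lowest located minimum and a 10.4 kcal/mol barrier at ωB97M-V/def2-TZVP//B3LYP-D3(BJ)/def2-SVP in the gas phase, in free energy (low modes after Grimme, 1 M), above the reactant at its lowest located minimum.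

The same kinds of energy can also be compared on the level that built the geometries. There, the barrier, counted from the reactant at its lowest located minimum, falls by 2.3 kcal/mol when electronic energy with zero-point energy takes the place of electronic energy at B3LYP-D3(BJ)/def2-SVP in the gas phase. In the same way, the barrier, counted from the reactant at its lowest located minimum, falls by 2.9 kcal/mol when free energy (harmonic, 1 atm) takes the place of electronic energy at B3LYP-D3(BJ)/def2-SVP in the gas phase.

Do other levels on the same geometries move the number? In the calculation, keeping the structures of the saddle point and of the minima on both sides as B3LYP-D3(BJ)/def2-SVP gave them, the barrier in electronic energy above the reactant at its lowest located minimum in the gas phase is 10.6 kcal/mol at B3LYP-D3(BJ)/def2-SVP, 9.6 kcal/mol at B3LYP/6-31G(d), 11.9 kcal/mol at B3LYP-D3(BJ)/6-31G(d), 11.7 kcal/mol at ωB97X-D/def2-SVP and 13.1 kcal/mol at ωB97M-V/def2-TZVP. Three comparisons remain. With B3LYP-D3(BJ)/def2-SVP as the reference, B3LYP/6-31G(d)//B3LYP-D3(BJ)/def2-SVP moves the barrier, counted from the reactant at its lowest located minimum, by no more than 1.0 kcal/mol, in electronic energy in the gas phase: the two values count as about the same. Next, with B3LYP-D3(BJ)/def2-SVP as the reference, B3LYP-D3(BJ)/6-31G(d)//B3LYP-D3(BJ)/def2-SVP gives a barrier, counted from the reactant at its lowest located minimum, that is 1.3 kcal/mol higher, in electronic energy in the gas phase. Then, with B3LYP-D3(BJ)/def2-SVP as the reference, ωB97X-D/def2-SVP//B3LYP-D3(BJ)/def2-SVP gives a barrier, counted from the reactant at its lowest located minimum, that is 1.1 kcal/mol higher, in electronic energy in the gas phase.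

What does a surrounding continuum do to the barrier? Computed for one solvent, going from the gas phase to a conductor-like polarizable continuum model of acetonitrile at B3LYP-D3(BJ)/def2-SVP, in electronic energy, raises the barrier, counted from the reactant at its lowest located minimum, by 2.7 kcal/mol. A second model of it gives this result: going from the gas phase to the SMD (solvation model based on density) continuum model of acetonitrile at B3LYP-D3(BJ)/def2-SVP, in electronic energy, raises the barrier, counted from the reactant at its lowest located minimum, by 2.4 kcal/mol. For another solvent, going from the gas phase to a conductor-like polarizable continuum model of toluene at B3LYP-D3(BJ)/def2-SVP, in electronic energy, raises the barrier, counted from the reactant at its lowest located minimum, by 1.4 kcal/mol. Its second model completes the set: going from the gas phase to the SMD (solvation model based on density) continuum model of toluene at B3LYP-D3(BJ)/def2-SVP, in electronic energy, moves the barrier, counted from the reactant at its lowest located minimum, by 0.9 kcal/mol: the two values count as about the same.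

Where does the step lead? The step has a reaction energy of -54.5 kcal/mol at B3LYP-D3(BJ)/def2-SVP in the gas phase, in electronic energy, between the minima at the two ends of the path. It also has a reaction energy of -57.0 kcal/mol at ωB97M-V/def2-TZVP//B3LYP-D3(BJ)/def2-SVP in the gas phase, in electronic energy, between the minima at the two ends of the path.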